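`C[C:7]1=[CH:5][C:1](=O)[C@:4]1(C)c1ccoc1`

Notes to self, groups first. C4 carries a methyl group and a furan ring, the furan joined through a ring carbon that has no bond to the ring oxygen; C7 carries a second methyl group; C5 has one hydrogen; C1 is the carbonyl carbon. All of that stands in the reactant `C[C:7]1=[CH:5][C:1](=O)[C@:4]1(C)c1ccoc1`, and the other side is the product `C/[C:7]([CH:5]=[C:1]=O)=[C:4](\C)c1ccoc1`.

As drawn, from left to right, this step is an electrocyclic ring opening of a cyclobutenone to a vinylketene.

The reactant is a ring of four carbons holding a ketone and one carbon-carbon double bond. Going round it once: C1 is singly bonded to C5, C5 is doubly bonded to C7, C7 is singly bonded to C4, and C4 closes back to C1. C1-C4 breaks, and no new pair of atoms is joined, so the product is an open chain. C1-C5 rises to a double bond. C7-C4 rises to a double bond as well, which makes it the alkene of the product. C5-C7 drops to a single bond. C1 ends the chain with double bonds to its oxygen and to C5, and that pair is the ketene unit. C1 has three neighbours in the reactant and two in the product. C4 has four neighbours in the reactant, where it is a stereocentre as drawn, and three in the product.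

Each reaction energy is taken between the minima at the two ends of the path; electronic energies in the gas phase are used throughout; both levels are run on one set of geometries, from B3LYP-D3(BJ)/def2-SVP. From B3LYP-D3(BJ)/def2-SVP to B3LYP-D3(BJ)/def2-TZVP this step's reaction energy goes from -1.0 kcal/mol to -2.8 kcal/mol; the shift is -1.8 kcal/mol. For this class (127 counted steps), the median shift is -1.7 kcal/mol and eight of ten fall between -2.2 kcal/mol and -1.0 kcal/mol; this step, one of those counted, lies inside that span. Given a further step of the class, the estimate of the reaction energy at B3LYP-D3(BJ)/def2-TZVP is the value at B3LYP-D3(BJ)/def2-SVP less 1.7 kcal/mol; 0.7 kcal/mol is the margin (how far that span reaches from its median); the margin is on the shift between the two levels alone, not on how accurate either level is. For this step the rule yields -1.0 kcal/mol less 1.7 kcal/mol, that is -2.7 kcal/mol; the value computed at B3LYP-D3(BJ)/def2-TZVP is -2.8 kcal/mol; the difference, 0.1 kcal/mol, is inside the margin.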